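`C=C[C:8]([CH:6]=[CH2:9])=[O:5].C1[CH:2]=[CH:4]1`

Which bonds have to be made, and which have to change, among C2, C4, C6, C8, C9 and O5? You read them off the reaction as drawn: `C=C[C:8]([CH:6]=[CH2:9])=[O:5].C1[CH:2]=[CH:4]1>>C=C[C:8]1=[CH:6][CH2:9][C@@H:2]2C[C@@H:4]2[O:5]1`. The step drawn here, read from left to right, is a hetero-Diels-Alder reaction of a heterodiene with an alkene.

Start with the two molecules. On the left you have divinyl ketone, `C=C[C:8](=[O:5])[CH:6]=[CH2:9]`: a carbonyl carbon, C8, double-bonded to O5 and carrying two vinyl groups. One of those vinyl groups takes part, with C6 attached to C8 and the methylene end C9 at its far end. The heterodiene is the chain O5, C8, C6, C9. The other vinyl group stays as it is on C8. The partner is cyclopropene, `[CH:4]1=[CH:2]C1`: a three-membered ring in which C2 and C4 carry one hydrogen each and share the double bond, and an unlabelled methylene carbon closes the ring.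

What has to happen? Two bonds form: C9-C2 joins the methylene end of the heterodiene to one alkene carbon, and O5-C4 joins the oxygen to the other. C2-C4 drops to a single bond. C8-O5 drops to a single bond, C9-C6 drops to a single bond, and C6-C8 rises to a double bond. Does any bond break outright? None does: every atom of both molecules stays in the product.

What is new in the product, `C=C[C:8]1=[CH:6][CH2:9][C@@H:2]2C[C@@H:4]2[O:5]1`? A six-membered ring of O5, C8, C6, C9, C2 and C4, fused along C2-C4 to the three-membered ring, which stays. O5 is now a ring ether oxygen, bonded to C8 and C4. C8 keeps its vinyl group and carries the double bond to C6, and C9 is a ring methylene between C6 and C2. C2 and C4 each bear one hydrogen and are stereocentres.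

Barriers from the separated molecules, in electronic energy, in the gas phase, on geometries optimised at B3LYP-D3(BJ)/def2-SVP. From M06-2X/def2-TZVP to ωB97M-V/def2-TZVP this step's barrier goes from 9.9 kcal/mol to 10.4 kcal/mol: by +0.5 kcal/mol. For that change the class's median is +0.4 kcal/mol over 153 steps computed alike; eight of ten lie between 0.0 kcal/mol and +0.8 kcal/mol; this step lies inside that span. The class's median move, +0.4 kcal/mol, is small: what counts on a next step of this class computed alike is the allowance: the barrier at M06-2X/def2-TZVP with the median added came within 0.4 kcal/mol of the barrier at ωB97M-V/def2-TZVP in eight of ten or more of these steps. For this step the sum is 10.3 kcal/mol and the barrier at ωB97M-V/def2-TZVP 10.4 kcal/mol: 0.1 kcal/mol apart, within the allowance; with nothing added the two barriers lie 0.5 kcal/mol apart; this step is itself among the 153 steps counted.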